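In `O=C1CC[N+:4](=[CH2:3])[N-:6]1.COC(=O)O[CH:2]=[CH2:7]>>COC(=O)O[C@@H:2]1[N:6]2C(=O)CC[N:4]2[CH2:3][CH2:7]1` two bonds have to be made, C3-C7 and N6-C2. In the same step C3-N4 drops to a single bond and C7-C2 drops to a single bond.

As drawn, from left to right, this step is a 1,3-dipolar cycloaddition of an azomethine imine to an alkene.

Which atoms are brought together? In the five-membered ring of `[CH2:3]=[N+:4]1CCC(=O)[N-:6]1`, N4 carries a formal positive charge and a double bond to the methylene carbon C3. Its ring neighbour N6 carries a formal negative charge and is bonded to the carbonyl carbon. In `[CH2:7]=[CH:2]OC(=O)OC`, C2 bears the oxygen of the methoxycarbonyloxy group, and C7 is the terminal methylene carbon of the double bond. C3 meets C7 and N6 meets C2, so a new five-membered ring closes, sharing N4 and N6 with the ring already there. The methoxycarbonyloxy group ends up on C2, next to N6.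

Which shape does the saddle point take? This path passes through the exo transition state.

How high is that saddle point? It was optimised at B3LYP-D3(BJ)/def2-SVP, along with the minima on both sides. Here the level is B3LYP-D3(BJ)/def2-SVP in the gas phase, energies are told in electronic energy and a barrier is measured from the separated molecules, save where something else is named. For the climb, the calculation gives a 3.7 kcal/mol barrier at B3LYP-D3(BJ)/def2-SVP in the gas phase, in electronic energy, above the separated molecules.

What do the other levels give on those same structures? Each of them is a single point, with nothing reoptimised. The one single point that keeps the functional of the optimisation comes to a 4.3 kcal/mol barrier at B3LYP-D3(BJ)/6-31G(d)//B3LYP-D3(BJ)/def2-SVP in the gas phase, in electronic energy, above the separated molecules. Three single points use the other functional, each with its own basis set. The one with the basis set just met yields a 6.2 kcal/mol barrier at M06-2X/6-31G(d)//B3LYP-D3(BJ)/def2-SVP in the gas phase, in electronic energy, above the separated molecules. The next one yields an 8.5 kcal/mol barrier at M06-2X/6-311+G(d,p)//B3LYP-D3(BJ)/def2-SVP in the gas phase, in electronic energy, above the separated molecules. The last of the three ends at a 12.0 kcal/mol barrier at M06-2X/def2-TZVP//B3LYP-D3(BJ)/def2-SVP in the gas phase, in electronic energy, above the separated molecules.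

And the energy of the whole step? At the level of the optimisation, the calculation arrives at a -45.5 kcal/mol reaction energy at B3LYP-D3(BJ)/def2-SVP in the gas phase, in electronic energy, between the separate, relaxed molecules of the two sides. The single points, in the same order, begin with a -45.0 kcal/mol reaction energy at B3LYP-D3(BJ)/6-31G(d)//B3LYP-D3(BJ)/def2-SVP in the gas phase, in electronic energy, between the separate, relaxed molecules of the two sides. Then comes a -51.3 kcal/mol reaction energy at M06-2X/6-31G(d)//B3LYP-D3(BJ)/def2-SVP in the gas phase, in electronic energy, between the separate, relaxed molecules of the two sides. Next stands a -47.2 kcal/mol reaction energy at M06-2X/6-311+G(d,p)//B3LYP-D3(BJ)/def2-SVP in the gas phase, in electronic energy, between the separate, relaxed molecules of the two sides. The series closes with a -44.0 kcal/mol reaction energy at M06-2X/def2-TZVP//B3LYP-D3(BJ)/def2-SVP in the gas phase, in electronic energy, between the separate, relaxed molecules of the two sides.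

How far does each single-point barrier lie from the one at the level of the optimisation? Beginning again with the same level as before, set against B3LYP-D3(BJ)/def2-SVP, B3LYP-D3(BJ)/6-31G(d)//B3LYP-D3(BJ)/def2-SVP moves the barrier, counted from the separated molecules, by 0.6 kcal/mol: the two values count as about the same; both barriers are in electronic energy in the gas phase. For the next barrier in the series, set against B3LYP-D3(BJ)/def2-SVP, M06-2X/6-31G(d)//B3LYP-D3(BJ)/def2-SVP raises the barrier, counted from the separated molecules, by 2.5 kcal/mol; both barriers are in electronic energy in the gas phase. Then, set against B3LYP-D3(BJ)/def2-SVP, M06-2X/6-311+G(d,p)//B3LYP-D3(BJ)/def2-SVP raises the barrier, counted from the separated molecules, by 4.8 kcal/mol; both barriers are in electronic energy in the gas phase. Finally, set against B3LYP-D3(BJ)/def2-SVP, M06-2X/def2-TZVP//B3LYP-D3(BJ)/def2-SVP raises the barrier, counted from the separated molecules, by 8.3 kcal/mol; both barriers are in electronic energy in the gas phase.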